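Student: What happens when this four-membered ring ketone opens, and how high does the energy go on the way?

Tutor: Let us begin with the drawing and go through it atom by atom: `C[Si](C)(C)C[C@@H:4]1[C:9](C)=[CH:1][C:2]1=O>>C[Si](C)(C)C/[CH:4]=[C:9](\C)[CH:1]=[C:2]=O`. On the left stands a four-membered ring made of carbon atoms. C2 is the carbonyl carbon, bonded to C1 and to C4. C4 carries a hydrogen and the trimethylsilylmethyl group, a methylene group that links it to a silicon atom with three methyl groups. C9 carries a methyl group and is double-bonded to C1, and C1 carries a hydrogen.

Now read the right side in the same way. The ring is gone and an open chain stands in its place. C4 still has its hydrogen and its trimethylsilylmethyl group, and it is double-bonded to C9. C9 keeps its methyl group and is single-bonded to C1, and C1 is double-bonded to C2, which keeps its oxygen.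

Across the arrow, C2-C4 breaks. C1-C9 drops to a single bond, C9-C4 rises to a double bond, and C2-C1 rises to a double bond. As drawn, from left to right, this step is an electrocyclic ring opening of a cyclobutenone to a vinylketene.

The drawing leaves open how the energy runs between the two sides, where the transition state lies and how high it stands. To walk along the path we need two conventions. Throughout, energies are given in electronic energy at B3LYP-D3(BJ)/def2-SVP in the gas phase, unless something else is named, and a barrier is counted from the minimum at the reactant end of the path. Here, bond orders are Wiberg bond orders in the IAO basis.

How far apart are C2 and C4 near the start of the stretch in which the bonds change, and what is the energy there? Once 5% of the stretch of the path in which the bonds change lies behind, the electronic energy at B3LYP-D3(BJ)/def2-SVP in the gas phase has come to 11.7 kcal/mol above the minimum at the reactant end of the path; C2-C4 measures 1.66 Å (bond order 0.86).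

What do the same two atoms, C2 and C4, show at the next point we stop at? Once 51% of that stretch lies behind, the energy has come to 24.5 kcal/mol; C2-C4 measures 2.07 Å (bond order 0.47). The path goes on beyond the point at 51% of that stretch: the energy there is still 23.8 kcal/mol above the minimum at the product end of the path. The calculation assigns the step a 0.7 kcal/mol reaction energy at B3LYP-D3(BJ)/def2-SVP in the gas phase, in electronic energy, between the minima at the two ends of the path.

Where does the transition state lie? The transition state is reached at 52% of the stretch of the path in which the bonds change.

How far has the bond change come at that transition state? Judged by how far the bond change has come at the transition state, 54% (under 40% early, over 60% late), the transition state is central; the per cent of the stretch says where it lies on the way, which is another measure. The path has a single stage.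

So, to your second question: how high is the climb? The calculation gives a barrier of 24.6 kcal/mol at B3LYP-D3(BJ)/def2-SVP in the gas phase, in electronic energy, above the minimum at the reactant end of the path, alongside a barrier of 27.4 kcal/mol at ωB97M-V/def2-TZVP//B3LYP-D3(BJ)/def2-SVP in the gas phase, in electronic energy, above the minimum at the reactant end of the path.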